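`[Pd:2]([Br:4])([C@@H:5]([CH2:6]c1cc2c(n(c(n2)C(N)(C)C)Cc2cccc(OC)c2)cc1Cl)C(OC)=O)<-[C:1]1N(C=CN1C(C)C)C(C)C`

Beside Pd2 lies the alkyl carbon C5, which bears a methyl ester and leads to C6, the carbon carrying a chlorinated benzimidazole ring. That ring holds a methoxybenzyl group on one nitrogen and, on the carbon between its nitrogens, a carbon bearing an amino group and a pair of methyl groups. The step is this: `[Pd:2]([Br:4])([C@@H:5]([CH2:6]c1cc2c(n(c(n2)C(N)(C)C)Cc2cccc(OC)c2)cc1Cl)C(OC)=O)<-[C:1]1N(C=CN1C(C)C)C(C)C>>[PdH:2]<-1([Br:4])(<-[C:1]2N(C=CN2C(C)C)C(C)C)<-[CH:6](c2c(cc3n(Cc4cc(OC)ccc4)c(nc3c2)C(C)(N)C)Cl)=[CH:5]1C(=O)OC`

What happens here is the loss of a beta hydrogen from a palladium alkyl to the metal. In the starting complex Pd2 carries a diisopropyl imidazolylidene carbene and bromide. The drawing omits it, but at the start H6 and C6 are already held by Pd2, an agostic contact. By the drawing, Pd2-H6 forms, and C6-H6 breaks; C6 joins Pd2 as part of the bound alkene. The origin of the energies and coordinates is the neural network potential OrbMol v2.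

Seeing the drawing, the kind of step and a note on the starting form, and no number, the forecaster reasoned that the start already lay well along the path, with the carbon-hydrogen bond stretched against the metal and an open site waiting, and that a small barrier should follow, as no ligand had to leave or rotate. The strong carbene donor opposite C5 was judged to weaken Pd2-C5 and push it towards an alkene contact, while the weak bromide partner opposite the incoming hydrogen was thought to let Pd2-H6 strengthen. Against this, the forecaster weighed the ester on C5, which made the alkyl enolate-like and firmly held, and the electron-poor metal, which gripped the agostic contact. The chlorinated aryl on C6 was thought to add some bulk yet to conjugate with the growing double bond, and the ester-bearing alkene to accept back-donation from the metal. The hydride alkene complex was therefore placed slightly uphill, with a late saddle point lying near it in energy. A late saddle point implied a Pd2-H6 bond almost complete and a C6-H6 bond largely broken.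

What did the calculation find? OrbMol v2 aims to copy ωB97M-V/def2-TZVPD; a small network trained at this level on similar steps corrected the electronic energies. The path leads from a first minimum through a transition state to a second minimum, and the energies come first. The measure is gas-phase electronic energy, from the starting minimum. The calculation yields an activation barrier of 3.7 kcal/mol. The barrier comes from one initial conformer. The guess for the barrier, 5.0 kcal/mol, was 1.3 kcal/mol too high. The step ends 2.1 kcal/mol above its start, and the forecast of 3.0 kcal/mol for end minus start came out 0.9 kcal/mol too high. One barrier of the step, forward or back, is near the error of the method. Zero-point energy is missing from the electronic energies, while a hydrogen moves in this step.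

How far has the hydrogen travelled at the saddle point? C6-H6 passes from 1.21 Å in the first minimum to 1.68 Å in the transition structure, and the forecast of 1.48 Å for C6-H6 at the saddle point lay 0.20 Å too short. At the saddle point Pd2-H6 is 1.56 Å, in the second minimum 1.54 Å, and the guess for Pd2-H6 at the saddle, 1.59 Å, lay 0.03 Å too long. In the first minimum Pd2-C6 is 2.27 Å, at the saddle point 2.22 Å. Pd2-C5 is 2.05 Å in the first minimum, 2.13 Å in the transition state and 2.20 Å in the second minimum, and C5-C6 is 1.48 Å in the first minimum, 1.41 Å in the transition structure and 1.37 Å in the second minimum. In the first minimum Pd2-Br4 is 2.44 Å, at the saddle point 2.50 Å, in the second minimum 2.55 Å, while Pd2-C1 is 2.06 Å in the first minimum, 2.03 Å in the transition structure and 1.99 Å in the second minimum. At the end the two groups on the bound alkene stand on one side of the double bond. At the start C5 stands across Pd2 from C1, at the end the former H6 from Br4, and no rearranged form was examined. Only this step of the cycle was calculated.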